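I look at the chain and retell the forecaster's first thought. The forecaster pictured a ring closure of a conjugated chain of four reacting atoms. It would make a four-membered ring.

Let me fix the structures before anything else. The reactant is `[H]/[N:1]=[C:4](\C)[N:7]=[C:8](C)C`. N1 carries a hydrogen and is double-bonded to C4. C4 carries a methyl group and is single-bonded to N7. N7 is double-bonded to C8, and C8 carries two methyl groups. The product is `C[C:8]1(C)[N:7]=[C:4](C)[NH:1]1`. So four atoms make up the ring. C8-N1 forms. C8-N7 drops to a single bond. C4-N7 rises to a double bond. C4-N1 drops to a single bond. That is the whole bookkeeping.

Now the forecaster's reasoning, step by step. The forecaster reasoned that a small ring with a double bond inside it should lie above the open chain in energy. It reasoned that bending the chain to bring the two ends near each other would itself cost energy. The barrier was therefore expected to be high. The forecaster argued that an energetically costly closure should place the transition state late, looking like the product. The forecaster inferred that the forming bond should then already be fairly short at that point. It thought that the short equilibrium length of a carbon-nitrogen bond would pull the distance in the same direction. Three commitments, then: a barrier, a position, a distance.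

I turn to the calculation, geometry at the saddle point to begin with. The reacting atoms form a ring of four atoms there. The calculation gives C8-N1 measuring 2.07 Å at the transition state. For reference, it gives C8-N1 measuring 1.51 Å at the product end of the path. The saddle point carries a single imaginary frequency of 484i cm-1.

How far along are the bonds? A convention comes before that: the bond orders are of Wiberg's kind, in the IAO basis and the charges are IAO charges, at B3LYP-D3(BJ)/def2-SVP. The calculation gives a C8-N1 bond order of 0.41 at the transition state. By that count, C8-N1 has covered 42% of the way to its product bond order. The other three ring bonds show a C8-N7 bond order of 1.30, a C4-N7 bond order of 1.42 and a C4-N1 bond order of 1.46. As for the course of the path, along the path the bonds change in one stage.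

What about the charges on the two ends that join? At the carbon end the calculation gives 0.22 e on C8 at the reactant end of the path and 0.35 e on C8 at the transition state. At the nitrogen end it gives -0.48 e on N1 at the reactant end of the path and -0.53 e on N1 at the transition state.

Now I need energies. A word on how they are counted: energies are given in electronic energy at ωB97M-V/def2-TZVP//B3LYP-D3(BJ)/def2-SVP in the gas phase, unless something else is named, and a barrier is counted from the minimum at the reactant end of the path. The calculation gives a 34.3 kcal/mol barrier in electronic energy above the minimum at the reactant end of the path at ωB97M-V/def2-TZVP//B3LYP-D3(BJ)/def2-SVP in the gas phase. For the step as a whole it gives a reaction energy of 7.7 kcal/mol in electronic energy between the minima at the two ends of the path at ωB97M-V/def2-TZVP//B3LYP-D3(BJ)/def2-SVP in the gas phase.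

I go through the three commitments one at a time. On the distance: the blind forecast of 1.95 Å for C8-N1 at the transition state came out 0.12 Å too short, which counts as a hit. On the barrier: the blind forecast of 40.0 kcal/mol for the barrier in electronic energy above the minimum at the reactant end of the path at ωB97M-V/def2-TZVP//B3LYP-D3(BJ)/def2-SVP in the gas phase came out 5.7 kcal/mol too high. On the position of the transition state: the blind forecast that the transition state would be late does not hold: this is a central transition state.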